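`CS[C:2](=[S:4])[O:1][CH2:9][CH2:6]C#N`

Take the ring of six atoms in which the bonds change, S4, C2, O1, C9, C6 and H6, and read it off the reaction as drawn: `CS[C:2](=[S:4])[O:1][CH2:9][CH2:6]C#N>>CS[C:2]([SH:4])=[O:1].N#C[CH:6]=[CH2:9]`. The step drawn here, read from left to right, is a Chugaev elimination. What is on the left? One molecule, `CS[C:2](=[S:4])[O:1][CH2:9][CH2:6]C#N`, a single chain in which O1 links C2 to C9, and H6 stands on C6. What is on the right? Two molecules. One is `CS[C:2](=[O:1])[SH:4]`, which holds C2, O1, S4 and H6. The other is `[CH2:9]=[CH:6]C#N`, an alkene that holds C6 and C9. Which bond is new? H6-S4 forms. Which bonds are gone? H6-C6 breaks, and C9-O1 breaks. And the drawn double bonds? C2-S4 drops to a single bond, O1-C2 rises to a double bond, and C6-C9 rises to a double bond. What sits at the reacting atoms? C6 carries the cyano group, C2 carries a methylsulfanyl group, and C9 is a methylene end. Both reaction energies are differences between the separate, relaxed molecules of the two sides, product side less reactant side; throughout this class one molecule becomes two; the level is B3LYP-D3(BJ)/def2-SVP in the gas phase, for geometries and harmonic frequencies too. This step's reaction energy: 13.8 kcal/mol in electronic energy, 8.5 kcal/mol with zero-point energy; the correction is -5.3 kcal/mol. Every vibration keeps some energy even at absolute zero, its zero-point energy; one molecule ends as two, so some vibrations have turned into free motion, and the product side holds less zero-point energy. Leaving the class aside and counting all 8,144 computed steps in which one molecule becomes two, none larger than 24 non-hydrogen atoms, the corrections centre on a median of -3.8 kcal/mol, with four in five between -5.0 kcal/mol and -2.4 kcal/mol; without a class to go by, the estimate is the electronic reaction energy less 3.8 kcal/mol, give or take 1.4 kcal/mol. Within the class, over 152 counted steps, the correction has its median at -5.0 kcal/mol; -5.5 kcal/mol to -4.5 kcal/mol holds four of five; this step lies inside that range. The reaction energy with zero-point energy of a further step of this class is estimated by its electronic reaction energy less 5.0 kcal/mol, the margin being 0.5 kcal/mol (how far that range reaches from its median); such a margin covers the correction alone and says nothing of how accurate either reaction energy is. This step by the coarser rule: 10.0 kcal/mol, against 8.5 kcal/mol from the calculation, a gap of 1.5 kcal/mol, outside that rule's margin of 1.4 kcal/mol. With the class known, 13.8 kcal/mol less 5.0 kcal/mol comes to 8.8 kcal/mol, which leaves 0.3 kcal/mol to the computed 8.5 kcal/mol, inside the class's margin of 0.5 kcal/mol; on this step the class's rule is the closer of the two.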